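`c1cc([C:7]#[N+:4][CH-:10]/[CH:5]=[CH:8]\[CH3:6])co1`

Two bonds to H6 have to change in `c1cc([C:7]#[N+:4][CH-:10]/[CH:5]=[CH:8]\[CH3:6])co1>>c1cc(/[CH:7]=[N:4]/[CH:10]=[CH:5]\[CH:8]=[CH2:6])co1`: H6-C6 breaks and H6-C7 forms. C6 is the methyl carbon at the end of the chain, and C7 is the carbon that carries the five-membered ring with its oxygen. Along the chain the drawing changes as well: C6-C8 rises to a double bond, C8-C5 drops to a single bond, C5-C10 rises to a double bond, and N4-C7 drops from a triple to a double bond. The formal charges on N4 and C10 are absent from the product. The step drawn here, read from left to right, is a [1,6] shift of hydrogen from a methyl group, cis to the dipole on the far carbon of the vinyl group, to the nitrile carbon of a C-vinyl nitrile ylide, giving a 2-azatriene.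

The structures settle which atoms move and leave the energy open. The saddle point and the minima on both sides were optimised at B3LYP-D3(BJ)/def2-SVP, and each other level named below is a single point on those geometries. How high is the barrier at each level, and how far apart do the numbers lie? Throughout, energies are given in electronic energy at B3LYP-D3(BJ)/def2-SVP in the gas phase and a barrier is counted from the minimum at the reactant end of the path, unless something else is named.

Begin with the level that changes the basis set alone. With B3LYP-D3(BJ)/def2-SVP as the reference, B3LYP-D3(BJ)/def2-TZVP//B3LYP-D3(BJ)/def2-SVP moves the barrier, counted from the minimum at the reactant end of the path, by no more than 0.9 kcal/mol, in electronic energy in the gas phase: the two values count as about the same.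

Then comes the level that changes both functional and basis set. With B3LYP-D3(BJ)/def2-SVP as the reference, M06-2X/6-311+G(d,p)//B3LYP-D3(BJ)/def2-SVP gives a barrier, counted from the minimum at the reactant end of the path, that is 3.0 kcal/mol higher, in electronic energy in the gas phase.

With the shifts settled, what are the barriers themselves, level by level? The barrier in electronic energy above the minimum at the reactant end of the path in the gas phase, always with the saddle point and the minima on both sides as optimised at B3LYP-D3(BJ)/def2-SVP, comes to 11.2 kcal/mol at B3LYP-D3(BJ)/def2-SVP, 12.1 kcal/mol at B3LYP-D3(BJ)/def2-TZVP and 14.2 kcal/mol at M06-2X/6-311+G(d,p).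

One question stays open: how much energy separates the two ends of the path? Take the levels in the same order. In the calculation, the geometry's own level yields a reaction energy of -18.4 kcal/mol at B3LYP-D3(BJ)/def2-SVP in the gas phase, in electronic energy, between the minima at the two ends of the path. The single point with the changed basis set comes to a reaction energy of -20.1 kcal/mol at B3LYP-D3(BJ)/def2-TZVP//B3LYP-D3(BJ)/def2-SVP in the gas phase, in electronic energy, between the minima at the two ends of the path. The remaining level brings a reaction energy of -22.4 kcal/mol at M06-2X/6-311+G(d,p)//B3LYP-D3(BJ)/def2-SVP in the gas phase, in electronic energy, between the minima at the two ends of the path.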